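I begin with what the forecaster had. It could see the two structures and the bonds that change. It could not see a single energy, length or charge.

Partner A is `O=[CH:5]O`, which bears H5 and C5, and partner B is `[CH2:7]=[CH:8][N:3]=[C:4]=N`, which bears N3, C4, C7 and C8. I go through the drawn atoms one at a time. In partner A, H5 sits on C5, the carboxyl carbon. In partner B the chain runs C7, C8, N3, C4, and C4 carries a further nitrogen. C5-H5 breaks. C7-H5 forms. C5-C4 forms. C4-N3 drops to a single bond. C8-N3 rises to a double bond. C7-C8 drops to a single bond. I count the reacting atoms round the ring: H5, C5, C4, N3, C8, C7. That makes six. H5 lands on C7, so C7 ends as a methyl carbon. C4 ends with three neighbours: N3, C5 and the outer nitrogen. The hydroxyl group stays on C5 throughout.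

I follow the forecast next. The forecaster reasoned that the strength of the formyl carbon-hydrogen bond would set the barrier. It reasoned that no lone pair would assist a hydrogen moving between two carbons. The forecaster argued that the ring would demand distortion of a rigid linear cumulene and a nearly planar acid. The forecaster concluded that the barrier should exceed those of acid additions through hydroxyl hydrogens. The forecaster judged that the reaction should release energy, and that this would push the saddle towards the reactants. It reasoned that the strong breaking bond would pull the saddle back. The forecaster concluded that the transition state would be central. It expected C5-H5 to be moderately stretched, and it expected the forming C7-H5 to stand somewhat longer than the breaking bond.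

Now I turn to the height of the step. Energies are given in electronic energy at ωB97M-V/def2-TZVP//B3LYP-D3(BJ)/def2-SVP in the gas phase, unless something else is named, and a barrier is counted from the separated molecules. I take the cost apart before anything else. Partner A needs 29.8 kcal/mol of electronic energy to distort partner A into its transition-state shape at B3LYP-D3(BJ)/def2-SVP in the gas phase. Partner B needs 32.6 kcal/mol of electronic energy to distort partner B into its transition-state shape at B3LYP-D3(BJ)/def2-SVP in the gas phase. The two then meet with an electronic interaction energy of -24.1 kcal/mol between the two distorted partners at the transition state at B3LYP-D3(BJ)/def2-SVP in the gas phase. The 29.8 kcal/mol of electronic energy to distort partner A, the 32.6 kcal/mol of electronic energy to distort partner B and the electronic interaction energy of -24.1 kcal/mol between them add up to the barrier of 38.3 kcal/mol in electronic energy above the separated molecules at B3LYP-D3(BJ)/def2-SVP in the gas phase. For the height itself the calculation has a 44.9 kcal/mol barrier in electronic energy above the separated molecules at ωB97M-V/def2-TZVP//B3LYP-D3(BJ)/def2-SVP in the gas phase. The blind forecast of 35.0 kcal/mol for the barrier in electronic energy above the separated molecules at ωB97M-V/def2-TZVP//B3LYP-D3(BJ)/def2-SVP in the gas phase was 9.9 kcal/mol too low.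

Next I want the geometry of the saddle. Where is the hydrogen on its arriving side? The finished bond has C7-H5 measuring 1.10 Å at the product end of the path. The optimised saddle point has C7-H5 measuring 1.39 Å at the transition state. The forecast of 1.45 Å for C7-H5 was 0.06 Å too long, which counts as a hit.

I look at the other side of the hydrogen. C5-H5 is lost in this step. The computed path starts with C5-H5 measuring 1.12 Å at the reactant end of the path. The saddle point has C5-H5 measuring 1.40 Å at the transition state. The forecast of 1.36 Å for C5-H5 was 0.04 Å too short, which counts as a hit.

What about the new carbon-carbon link? For this contact I note C5-C4 measuring 2.13 Å. The path ends with C5-C4 measuring 1.53 Å at the product end of the path.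

Now the electrons. The charges are IAO charges and the bond orders are of Wiberg's kind, in the IAO basis, at B3LYP-D3(BJ)/def2-SVP. Around the hydrogen I find a C5-H5 bond order of 0.43 at the transition state and a C7-H5 bond order of 0.45. The carbon link has a C5-C4 bond order of 0.30. Along the chain I find a C4-N3 bond order of 1.47, a C8-N3 bond order of 1.44 and a C7-C8 bond order of 1.36.

I check one atom for charge. At C4 the computed values are C4 with a charge of 0.36 e at the reactant end of the path and C4 with a charge of 0.25 e at the transition state. Between the molecules the saddle point has a net charge of 0.02 e on partner A at the transition state and a net charge of -0.02 e on partner B at the transition state. Which orbital pair stands closest? The gap from the HOMO of partner B to the LUMO of partner A at B3LYP-D3(BJ)/def2-SVP, 6.5 eV, is smaller than the gap from the HOMO of partner A to the LUMO of partner B at B3LYP-D3(BJ)/def2-SVP, 7.0 eV.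

The last question is where the saddle lies on the path. Along the path the bonds change in one stage. C7-H5 stands at 47% of its change in bond order at the transition state. C5-H5 stands at 52% of its change in bond order. C5-H5 and C7-H5 are about equally far along at the transition state. C5-C4 stands at 33% of its change in bond order at the transition state. On average the three forming and breaking bonds stand at 44% of their change in bond order. The blind forecast that the transition state would be central holds: the saddle point is central.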